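Look at the groups on the reacting atoms in `CC(C)(C)[C:7]#[N+:5][N-:9]/[C:8](C)=[N:2]/C1CC1>>CC(C)(C)[c:7]1[n:2](C2CC2)[c:8](C)[n:9][n:5]1`. The step drawn here, read from left to right, is a ring closure of an N-imidoyl nitrile imine to a 4H-1,2,4-triazole. What sits on C7? A tert-butyl group, and C7 carries a triple bond to N5, which bears the formal plus charge. N5 is bonded to N9, which bears the formal minus charge. And at the other end of the chain? N2 bears a cyclopropyl group and is double-bonded to C8, while C8 carries a methyl group and a single bond to N9. Which bond has to form? C7-N2 forms and joins the two ends of the chain. This new bond closes a five-membered ring of C7, N5, N9, C8 and N2. In a Kekulé drawing of the product, N9-C8 rises to a double bond, C8-N2 drops to a single bond and C7-N5 drops to a double bond. The formal charges are gone, and N2 now bears C7, C8 and the cyclopropyl group. Barriers from the reactant at its lowest located minimum, in electronic energy, in the gas phase, on geometries optimised at B3LYP-D3(BJ)/def2-SVP. From B3LYP/def2-SVP to B3LYP-D3(BJ)/def2-SVP this step's barrier goes from 6.7 kcal/mol to 4.3 kcal/mol: by -2.4 kcal/mol. The median move among 65 steps of its class computed alike is -1.5 kcal/mol; the middle eight tenths reach from -1.7 kcal/mol to -1.1 kcal/mol: this step lies under the lower end of that span. Take what B3LYP/def2-SVP gives for the barrier of a next step computed alike, add the class's median, and the result estimates the B3LYP-D3(BJ)/def2-SVP barrier within an allowance of 0.4 kcal/mol: eight of ten or more of the counted steps lay inside. Taken as it is, this step's barrier at B3LYP/def2-SVP misses the one at B3LYP-D3(BJ)/def2-SVP by 2.4 kcal/mol; the sum comes to 5.2 kcal/mol with the median, 0.9 kcal/mol away: outside the allowance. None of the 65 steps counted is this step.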